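Bonds to make and break, by label, start from this drawing: `CO[C:4]1=[C:5](OC)[C@H:9](C)[C:6]1=O>>CO[C:4](/[C:5](OC)=[CH:9]/C)=[C:6]=O`. The step drawn here, read from left to right, is an electrocyclic ring opening of a cyclobutenone to a vinylketene. C6-C9 breaks. No pair of atoms that is unconnected in the reactant ends up bonded in the product; what is new on the right lies in the order of bonds already there. C6-C4 rises to a double bond. C5-C9 rises to a double bond. C4-C5 drops to a single bond. The molecule on the left is a four-membered ring ketone with one carbon-carbon double bond in the ring. The molecule on the right is open-chain: a ketene unit tied through one single bond to an alkene. C6, the carbonyl carbon of the ring, becomes the central carbon of the ketene. C4 carries a methoxy group and becomes the ketene's outer carbon. C5 carries the second methoxy group and becomes an alkene carbon. C9 is the one saturated ring carbon, a stereocentre with a methyl group and a hydrogen on it; on the right it is the other alkene carbon, and the stereocentre is gone. The C5-C9 double bond is drawn with a defined geometry: the methyl group on C9 stands cis to the methoxy group on C5 and trans to C4. Throughout this class one molecule becomes another; the geometries, the harmonic frequencies and the energies all come from one level, B3LYP-D3(BJ)/def2-SVP in the gas phase; a reaction energy here is the product side's energy less the reactant side's, taken between the reactant and the product, each at its lowest located minimum; free energies are for ideal gases at 298.15 K, each species at 1 atm. This step's reaction energy: 14.7 kcal/mol in electronic energy, 13.0 kcal/mol in free energy; the correction is -1.7 kcal/mol. -0.9 kcal/mol is the entropy term by itself: with the count of molecules unchanged, translation carries over and rotation nearly so; the rest of the correction, -0.8 kcal/mol, is zero-point energy and thermal enthalpy. Taking every class together, over 14,077 computed steps in which one molecule becomes another, none larger than 26 non-hydrogen atoms, the median of the corrections is 0.0 kcal/mol and four in five fall between -1.7 kcal/mol and +2.8 kcal/mol; for a step whose class is not counted, that gives: the electronic reaction energy as it stands, margin 2.8 kcal/mol. Within the class, over 919 counted steps, the correction has its median at -1.8 kcal/mol; -2.7 kcal/mol to -0.9 kcal/mol holds four of five; this step lies inside that range. To estimate the reaction energy in free energy of a further step of this class, take 1.8 kcal/mol off its electronic reaction energy and allow 0.9 kcal/mol, as far as that range reaches from the median; a margin here is on the correction alone, not on the reaction energy's own accuracy. Worked on this step, the rule by the count of molecules keeps 14.7 kcal/mol; computed: 13.0 kcal/mol; 1.7 kcal/mol apart, inside the count's margin of 2.8 kcal/mol. Worked with the class's median, 14.7 kcal/mol less 1.8 kcal/mol comes to 12.9 kcal/mol, 0.1 kcal/mol from the computed 13.0 kcal/mol, inside the class's margin of 0.9 kcal/mol; here the class's rule comes nearer.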